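`C/[CH:2]=[N:4]\[C@@H:8](N)[N:1](C)C`

Two nitrogen groups share one carbon in the reactant as drawn: C8 bears an amino group, the dimethylamino nitrogen N1 and one hydrogen, and it is also bonded to N4, the nitrogen of a carbon-nitrogen double bond whose other end, C2, bears a methyl group and one hydrogen: `C/[CH:2]=[N:4]\[C@@H:8](N)[N:1](C)C>>C[C@H:2](/[N:4]=[CH:8]/N)[N:1](C)C`. A class here gathers steps in which the same bonds change; in this step a carbon-nitrogen bond forms, a carbon-nitrogen bond breaks, a carbon-nitrogen single bond becomes a double bond and a carbon-nitrogen double bond becomes a single bond; its fellow members are steps that start from one molecule, from a public data set, recomputed here. Membership goes by the changing bonds and by which of them share an atom, not by what else the molecule bears; the largest member has 10 non-hydrogen atoms. The reactant is a single open chain with no ring, and C8 is its one stereocentre. In that chain N4 stands between C2 and C8, and two atoms, C8 and N4, separate N1 from C2. In this step N1 leaves C8 and attaches to C2, the carbon on the other side of N4. The bond N1-C2 forms and C8-N1 breaks. C2-N4 drops to a single bond, and C8-N4 rises to a double bond. At the saddle point the reacting atoms N1, C2, N4 and C8 form a ring of four atoms. New in the product is a stereocentre at C2, which bears N1, N4, a methyl group and one hydrogen; C8 now bears the amino group and one hydrogen beside its double bond to N4. Counted from the minimum at the reactant end of the path: electronic energies, gas phase, geometries from B3LYP-D3(BJ)/def2-SVP throughout. Between M06-2X/def2-TZVP and ωB97M-V/def2-TZVP this step's barrier moves by -0.9 kcal/mol: from 47.7 kcal/mol to 46.8 kcal/mol. That move has a median of -1.6 kcal/mol in its class (116 steps computed alike) and runs from -2.4 kcal/mol to -0.6 kcal/mol in eight of ten: this step lies inside that span. The rule to carry over to a next step of this class computed alike: barrier at M06-2X/def2-TZVP plus the class's median gives the barrier at ωB97M-V/def2-TZVP, within 1.0 kcal/mol for eight of ten or more of the steps counted. With nothing added this step's barrier at M06-2X/def2-TZVP lies 0.9 kcal/mol from the one at ωB97M-V/def2-TZVP; the class's median brings it to 46.1 kcal/mol, which is 0.7 kcal/mol off: within the allowance. The 116 steps counted include this step.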